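The azomethine ylide `[CH2-:4]/[N+:9](C)=[CH:3]/C` is the same in both reactions: N9 bears a methyl group and stands between a methylene end, C4, and C3, which bears a methyl group of its own. Its partner is an internal alkyne, `C[C:6]#[C:2]CC(=O)OC` in the (methoxycarbonyl)methyl member and `C[C:6]#[C:2]c1ccccn1` in the 2-pyridyl member. Both alkynes have a methyl group on C6. The change sits on C2, one of the atoms that receive a new bond. In the (methoxycarbonyl)methyl member a methylene stands between C2 and the ester group, while in the 2-pyridyl member the ring is attached to C2 directly. The reaction of the first of these is drawn as `C/[N+:9]([CH2-:4])=[CH:3]\C.COC(=O)C[C:2]#[C:6]C>>COC(=O)C[C:2]1=[C:6](C)[CH2:4][N:9](C)[C@H:3]1C`. In both members C3-C2 forms and C4-C6 forms, so a five-membered ring closes, and C3-N9 drops to a single bond while C2-C6 drops from a triple to a double bond.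

From the structures the ylide would be expected to act as the nucleophile, its ends C3 and C4 attacking C2 and C6. The forecaster reasoned that the methylene would insulate the ester group from the triple bond. That alkyne should then behave much like a plain dialkyl alkyne, a sluggish partner with a high-lying accepting orbital. The forecaster argued that a directly attached 2-pyridyl ring would lower the accepting orbital of the alkyne and take up charge left on the alkyne fragment. The forecaster expected the 2-pyridyl member to have the lower barrier and put a figure on the gap.

Energies are given in electronic energy at ωB97M-V/def2-TZVP//B3LYP-D3(BJ)/def2-SVP in the gas phase and a barrier is counted from the separated molecules, unless something else is named. The blind forecast that the 2-pyridyl member would have the lower barrier holds: the barrier in electronic energy above the separated molecules at ωB97M-V/def2-TZVP//B3LYP-D3(BJ)/def2-SVP in the gas phase for the (methoxycarbonyl)methyl member, -2.3 kcal/mol, is higher than that for the 2-pyridyl member, -4.5 kcal/mol. On the size of the gap, the blind forecast of 4.0 kcal/mol for the gap by which the 2-pyridyl member would lie below the other, both barriers taken in electronic energy above the separated molecules at ωB97M-V/def2-TZVP//B3LYP-D3(BJ)/def2-SVP in the gas phase, came out 1.8 kcal/mol too large, which counts as a hit. Set side by side, the barrier in electronic energy above the separated molecules at ωB97M-V/def2-TZVP//B3LYP-D3(BJ)/def2-SVP in the gas phase of the 2-pyridyl member lies 2.2 kcal/mol below that of the (methoxycarbonyl)methyl member.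

For the transition states, the charges are IAO charges and the bond orders are of Wiberg's kind, in the IAO basis, at B3LYP-D3(BJ)/def2-SVP. The transition state is early in both members. The varied group stands on C2. The next bond to ask about is C3-C2. C3-C2 at the transition state of the (methoxycarbonyl)methyl member, 2.58 Å, is shorter than that bond at the transition state of the 2-pyridyl member, 2.78 Å. Then comes the bond at the far end of the alkyne, C4-C6. C3-C2 at the transition state of the (methoxycarbonyl)methyl member, 2.58 Å, is longer than C4-C6, 2.49 Å, and at the transition state of the (methoxycarbonyl)methyl member, C4-C6 and C3-C2 are about equally far along. C4-C6 at the transition state of the 2-pyridyl member, 2.46 Å, is shorter than C3-C2, 2.78 Å.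

The reacting atoms come next. On the ylide side, the charge on C3 at the transition state of the 2-pyridyl member, -0.11 e, is more positive than that at the transition state of the (methoxycarbonyl)methyl member, -0.15 e. At the alkyne carbon C6, the optimised structures have C6 with a charge of -0.06 e at the transition state of the (methoxycarbonyl)methyl member and C6 with a charge of -0.04 e at the transition state of the 2-pyridyl member. The two members are about the same in the charge on C4 and the charge on C2, all at the transition state.

At the end of the step stands the ring, and the reaction energy in electronic energy between the separate, relaxed molecules of the two sides at ωB97M-V/def2-TZVP//B3LYP-D3(BJ)/def2-SVP in the gas phase for the (methoxycarbonyl)methyl member, -91.7 kcal/mol, and that for the 2-pyridyl member, -92.4 kcal/mol, are about the same. The barrier in electronic energy above the separated molecules at B3LYP-D3(BJ)/def2-SVP in the gas phase for the (methoxycarbonyl)methyl member, -5.5 kcal/mol, is higher than that for the 2-pyridyl member, -8.7 kcal/mol.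

And the C3-C2 distance at the transition state, beside the barrier?

In this pair the lower barrier in electronic energy above the separated molecules at ωB97M-V/def2-TZVP//B3LYP-D3(BJ)/def2-SVP in the gas phase goes with the longer C3-C2 distance at the transition state.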